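Which bonds have to be made and broken, and between which labelled atoms, when you read `CC[CH:9]=[C:3]=O.CC(C)[C:6](C)=[C:5]=O>>CC[C@H:9]1[C:3](=O)[C@:6](C)(C(C)C)[C:5]1=O` from left to right? As drawn, from left to right, this step is a [2+2] cycloaddition of two ketenes to a cyclobutane-1,3-dione. Start on the left, where you have two separate molecules. One is the ketene `CC[CH:9]=[C:3]=O`: C9 is doubly bonded to C3, and C9 carries an ethyl group and a hydrogen. The other is the ketene `CC(C)[C:6](C)=[C:5]=O`: C6 is doubly bonded to C5, and C6 carries a methyl group and an isopropyl group. On the right you have the single molecule `CC[C@H:9]1[C:3](=O)[C@:6](C)(C(C)C)[C:5]1=O`, and its ring has four members, all of them carbon. Which atoms have to meet? C9 of the ethyl-bearing ketene bonds to C5 of its partner, so C9-C5 forms. C6 of the partner bonds to C3, so C3-C6 forms as well. And what is gone? C9-C3 drops to a single bond, and C6-C5 drops to a single bond; the atoms of both pairs stay joined, now as neighbours in the ring. Walk round that ring and you meet C9, C3, C6 and C5 in turn, with C3 and C5 as the two carbonyl carbons. What does the product drawing add at C9 and C6? Each is drawn as a stereocentre with a defined configuration.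

Throughout this class two molecules become one; everything here is at B3LYP-D3(BJ)/def2-SVP in the gas phase, the geometries and harmonic frequencies too; both reaction energies are differences between the separate, relaxed molecules of the two sides, product side less reactant side. In electronic energy the reaction energy is -32.7 kcal/mol, with zero-point energy -29.2 kcal/mol: this step's correction comes to +3.5 kcal/mol. Joining two molecules into one turns part of their free motion into vibrations; each vibration holds zero-point energy even at absolute zero, and the product side carries more of that energy. Over all 22,029 computed steps in which two molecules become one, whatever their class, none larger than 28 non-hydrogen atoms, the corrections centre on a median of +4.5 kcal/mol, with four in five between +3.4 kcal/mol and +5.6 kcal/mol; without a class to go by, the estimate is the electronic reaction energy plus 4.5 kcal/mol, give or take 1.1 kcal/mol. That count is mostly of cycloadditions, though, and a whole class of any kind can lie outside its margin. +3.4 kcal/mol is the median correction of 52 counted steps of this one class; four in five of them lie from +3.2 kcal/mol to +3.7 kcal/mol; this step lies inside that range. For a further step of the class: add 3.4 kcal/mol to its electronic reaction energy to obtain the one with zero-point energy; margin 0.3 kcal/mol (how far that range reaches from its median); it is the correction's spread that the margin measures: how accurate the reaction energy is at this level is another matter. On this step, by the count of molecules alone, -32.7 kcal/mol plus 4.5 kcal/mol gives -28.2 kcal/mol, 1.0 kcal/mol from the computed -29.2 kcal/mol: inside the count's margin of 1.1 kcal/mol. The class's rule, worked likewise: -32.7 kcal/mol plus 3.4 kcal/mol gives -29.3 kcal/mol, 0.1 kcal/mol from the computed -29.2 kcal/mol, inside the class's margin of 0.3 kcal/mol; the nearer estimate is the class's.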